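`C[S@:5](=[O:3])[S:8][CH2:9]c1ccc(Br)cc1`

Structure first. S5 is a sulfinyl sulfur carrying a methyl group, O3 and S8. S8 is bonded to C9, a benzylic carbon bearing H9 and a para-bromophenyl ring. The reaction as drawn: `C[S@:5](=[O:3])[S:8][CH2:9]c1ccc(Br)cc1>>C[S:5][OH:3].Brc1ccc([CH:9]=[S:8])cc1`.

As drawn, from left to right, this step is a syn elimination of a thiosulfinate over five centres, giving a thiocarbonyl compound and a sulfenic acid.

H9-O3 forms, while H9-C9 and S8-S5 break. C9-S8 rises to a double bond and S5-O3 drops to a single bond. The reacting atoms H9, O3, S5, S8 and C9 form a ring of five atoms at the transition state.

From the structures alone, the forecaster reasoned that S8-S5 should be long and weak and should stretch cheaply. It reasoned that a large, polarizable S8 should tolerate the developing partial negative charge. The forecaster expected the para-bromophenyl ring to stabilise the developing double bond at C9 through conjugation. It thought the sulfinyl oxygen a good internal base. The forecaster concluded that these features should lower the barrier.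

For the products, the forecaster argued that the oxygen-hydrogen bond should be strong and that a carbon-sulfur pi bond should be weak. It expected a fragile thioaldehyde and a not very stable sulfenic acid. The forecaster concluded that the products should lie above the reactant in electronic energy.

Now to the calculation. Unless something else is named, barriers are counted from the reactant at its lowest located minimum and given in electronic energy, in the gas phase, at ωB97M-V/def2-TZVP//B3LYP-D3(BJ)/def2-SVP.

The bare electronic count arrives at a barrier of 26.0 kcal/mol at ωB97M-V/def2-TZVP//B3LYP-D3(BJ)/def2-SVP in the gas phase, in electronic energy, above the reactant at its lowest located minimum. For the height of this climb, the blind forecast of 27.0 kcal/mol for the barrier in electronic energy above the reactant at its lowest located minimum at ωB97M-V/def2-TZVP//B3LYP-D3(BJ)/def2-SVP in the gas phase was 1.0 kcal/mol too high, which counts as a hit.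

Next on the ladder, zero-point energy brings a barrier of 22.3 kcal/mol at ωB97M-V/def2-TZVP//B3LYP-D3(BJ)/def2-SVP in the gas phase, in electronic energy with zero-point energy, above the reactant at its lowest located minimum.

The enthalpy of activation is the enthalpy of the saddle point minus that of the reactant: electronic energy plus zero-point and thermal terms on each side.

For this quantity the calculation has a barrier of 22.2 kcal/mol at ωB97M-V/def2-TZVP//B3LYP-D3(BJ)/def2-SVP in the gas phase, in enthalpy, above the reactant at its lowest located minimum. Free energy stands at a barrier of 22.3 kcal/mol at ωB97M-V/def2-TZVP//B3LYP-D3(BJ)/def2-SVP in the gas phase, in free energy (harmonic, 1 atm), above the reactant at its lowest located minimum. The low-mode treatment gives a barrier of 22.3 kcal/mol at ωB97M-V/def2-TZVP//B3LYP-D3(BJ)/def2-SVP in the gas phase, in free energy (low modes after Grimme, 1 atm), above the reactant at its lowest located minimum. The standard state is the next switch, and it yields a barrier of 22.3 kcal/mol at ωB97M-V/def2-TZVP//B3LYP-D3(BJ)/def2-SVP in the gas phase, in free energy (harmonic, 1 M), above the reactant at its lowest located minimum. With the Grimme treatment at that standard state, the entry is a barrier of 22.3 kcal/mol at ωB97M-V/def2-TZVP//B3LYP-D3(BJ)/def2-SVP in the gas phase, in free energy (low modes after Grimme, 1 M), above the reactant at its lowest located minimum.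

Where does the count start? It can also start at the minimum at the reactant end of the path. That zero gives a barrier of 24.5 kcal/mol at ωB97M-V/def2-TZVP//B3LYP-D3(BJ)/def2-SVP in the gas phase, in electronic energy, above the minimum at the reactant end of the path.

Now where the step leads. The path ends at a reaction energy of 14.0 kcal/mol at ωB97M-V/def2-TZVP//B3LYP-D3(BJ)/def2-SVP in the gas phase, in electronic energy, between the minima at the two ends of the path. The geometry method has a reaction energy of 2.9 kcal/mol at B3LYP-D3(BJ)/def2-SVP in the gas phase, in electronic energy, between the minima at the two ends of the path. The molecules apart come to a reaction energy of 19.1 kcal/mol at ωB97M-V/def2-TZVP//B3LYP-D3(BJ)/def2-SVP in the gas phase, in electronic energy, between the separate, relaxed molecules of the two sides. The blind forecast of 12.0 kcal/mol for the reaction energy in electronic energy between the separate, relaxed molecules of the two sides at ωB97M-V/def2-TZVP//B3LYP-D3(BJ)/def2-SVP in the gas phase was 7.1 kcal/mol too low.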